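The question: which bonds change, and between which atoms, in the step `COC[C:8](C)=[O+:5][BH-:3](C)C>>COC[C@H:8](C)[O:5][B:3](C)C`, and how high is its barrier? As drawn, from left to right, this step is a hydride shift from boron to carbon in the Lewis adduct of a borane and a carbonyl compound. The bond H3-C8 has to be made and the bond B3-H3 has to be broken, as H3 passes from B3 to C8. C8-O5 drops to a single bond. In the reactant, the adduct of dimethylborane with methoxyacetone, C8 has three neighbours: O5 by a double bond, a methyl group and a methoxymethyl group. O5 carries a formal positive charge and is bonded to B3, which carries a formal negative charge and bears H3 and two methyl groups. The product has no formal charges. There C8 bears four different substituents, the former H3, O5, the methyl group and the methoxymethyl group, and is drawn with a defined configuration. B3 has three neighbours: O5 and the two methyl groups. The zero of every barrier is the reactant at its lowest located minimum; no structure was relaxed in a solvent model: each such model acts on the gas-phase geometries as they are; the barriers told here are electronic energies, all at B3LYP-D3(BJ)/def2-SVP. For this step the calculation gives a barrier of 13.3 kcal/mol in the gas phase and of 14.9 kcal/mol in a conductor-like polarizable continuum model of acetonitrile, a shift of +1.6 kcal/mol with the change of medium. Across the 257 steps counted in this class, the median of the shifts is +2.8 kcal/mol, and +2.0 kcal/mol to +3.4 kcal/mol is the span of eight in ten; this step, itself counted, lies below that span. For a further step that belongs to this class, the barrier in the conductor-like model of acetonitrile is estimated as the one in the gas phase plus 2.8 kcal/mol; that estimate has a margin of 0.8 kcal/mol, the farthest that the span runs from its median; no error of a continuum model is in that margin, only the spread of the shift. For the step at hand, 13.3 kcal/mol plus 2.8 kcal/mol gives 16.1 kcal/mol; computed in the conductor-like model of acetonitrile, the barrier is 14.9 kcal/mol, and that leaves 1.2 kcal/mol, outside the margin; had nothing been added, 1.6 kcal/mol would lie between the two.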